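`CC/[CH:6]=[N+:7](/C)[O-:8].CN(C)[C:1]#[C:9]C`

C6-C9 and O8-C1: are these the bonds to be made in `CC/[CH:6]=[N+:7](/C)[O-:8].CN(C)[C:1]#[C:9]C>>CC[C@H:6]1[N:7](C)[O:8][C:1](N(C)C)=[C:9]1C`, and does any bond have to break?

The step drawn here, read from left to right, is a 1,3-dipolar cycloaddition of a nitrone to an alkyne.

Two new bonds form, C6-C9 and O8-C1. C6-N7 drops to a single bond and C9-C1 drops to a double bond. The drawing marks no bond as broken outright.

What stands at the reacting atoms? In the nitrone `CC/[CH:6]=[N+:7](/C)[O-:8]`, C6 carries an ethyl group and one hydrogen and is double-bonded to N7. N7 carries a methyl group and the positive charge, and O8, bonded to N7, carries the negative charge. In the alkyne `CN(C)[C:1]#[C:9]C`, C1 carries a dimethylamino group and C9 carries a methyl group.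

What is new in the product `CC[C@@H:6]1[C:9](C)=[C:1](N(C)C)[O:8][N:7]1C`? It is a neutral five-membered ring, closed through the new bonds. C1 now bears O8 beside its dimethylamino group and is double-bonded to C9, and C6 is a saturated ring carbon bonded to C9.

Both barriers are electronic energies in the gas phase, counted from the complex of the two partners, on geometries from B3LYP-D3(BJ)/def2-SVP. From B3LYP/def2-SVP to B3LYP-D3(BJ)/def2-SVP this step's barrier goes from 19.6 kcal/mol to 17.6 kcal/mol: by -2.0 kcal/mol. Computed alike, 55 steps of its class show a median move of -1.9 kcal/mol; eight of ten are found in the span from -3.0 kcal/mol to -0.6 kcal/mol: this step lies inside that span. Take what B3LYP/def2-SVP gives for the barrier of a next step computed alike, add the class's median, and the result estimates the B3LYP-D3(BJ)/def2-SVP barrier within an allowance of 1.3 kcal/mol: of the steps counted, eight of ten or more bear that out. By themselves this step's two barriers differ by 2.0 kcal/mol; after the median is added the sum, 17.7 kcal/mol, stands 0.1 kcal/mol away, within the allowance. The 55 steps counted include this step.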